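The question asks how high the barrier of the step `CCOc1cccc([C:8]2=[CH:3][C:10](=[O:4])[C:5](=[O:6])[O:9]2)c1>>CCOc1cccc([C:8]([CH:3]=[C:10]=[O:4])=[O:9])c1.[C-:5]#[O+:6]` is, and which number that word stands for.

The reactant `CCOc1cccc([C:8]2=[CH:3][C:10](=[O:4])[C:5](=[O:6])[O:9]2)c1` has a five-membered ring of C8, C3, C10, C5 and O9. C8 carries the ethoxyphenyl group and is double-bonded to C3. C10 carries the ketone oxygen O4. C5 carries the carbonyl oxygen O6 and stands between C10 and the ring oxygen O9. As drawn, from left to right, this step is a loss of carbon monoxide from a furan-2,3-dione to an alpha-oxoketene. O9-C5 and C5-C10 break in this step, C5 leaves with O6 as `[C-]#[O+]`, and the open chain `CCOc1cccc([C:8](=[O:9])[CH:3]=[C:10]=[O:4])c1` remains. C3-C8 drops to a single bond, while C10-C3 and O9-C8 each rise to a double bond.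

From these structures one would expect the fragments to be poised in the reactant. The forecaster pictured the electrons as shifting around the ring. The forecaster reasoned that conjugation building up on the way should soften the climb. For the overall balance, two single bonds would be sacrificed, while the triple bond of carbon monoxide and a ketene unit would form. The forecaster concluded that the electronic balance should end somewhat uphill.

A barrier needs a convention: unless something else is named, an energy here is an electronic energy at ωB97M-V/def2-TZVP on geometries from B3LYP-D3(BJ)/def2-SVP in the gas phase, and a barrier is counted from the reactant at its lowest located minimum. The calculation arrives at a 29.8 kcal/mol barrier in electronic energy above the reactant at its lowest located minimum at ωB97M-V/def2-TZVP//B3LYP-D3(BJ)/def2-SVP in the gas phase. The blind forecast of 32.0 kcal/mol for the barrier in electronic energy above the reactant at its lowest located minimum at ωB97M-V/def2-TZVP//B3LYP-D3(BJ)/def2-SVP in the gas phase lies 2.2 kcal/mol over the calculated value.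

Next comes the kind of energy. The zero-point correction leads to a 27.1 kcal/mol barrier in electronic energy with zero-point energy above the reactant at its lowest located minimum at ωB97M-V/def2-TZVP//B3LYP-D3(BJ)/def2-SVP in the gas phase. Enthalpy comes with a 27.8 kcal/mol barrier in enthalpy above the reactant at its lowest located minimum at ωB97M-V/def2-TZVP//B3LYP-D3(BJ)/def2-SVP in the gas phase. The free energy of activation is the free-energy difference between the saddle point and the reactant, the quantity on which a rate depends. The harmonic treatment yields a 25.6 kcal/mol barrier in free energy (harmonic, 1 atm) above the reactant at its lowest located minimum at ωB97M-V/def2-TZVP//B3LYP-D3(BJ)/def2-SVP in the gas phase. Treating the low modes separately brings a 26.2 kcal/mol barrier in free energy (low modes after Grimme, 1 atm) above the reactant at its lowest located minimum at ωB97M-V/def2-TZVP//B3LYP-D3(BJ)/def2-SVP in the gas phase. The change of standard state gives a 25.6 kcal/mol barrier in free energy (harmonic, 1 M) above the reactant at its lowest located minimum at ωB97M-V/def2-TZVP//B3LYP-D3(BJ)/def2-SVP in the gas phase for the harmonic case. For the treated low modes it gives a 26.2 kcal/mol barrier in free energy (low modes after Grimme, 1 M) above the reactant at its lowest located minimum at ωB97M-V/def2-TZVP//B3LYP-D3(BJ)/def2-SVP in the gas phase.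

The level of theory is the remaining variable. On the geometries optimised at B3LYP-D3(BJ)/def2-SVP, the saddle point's and those of the minima on both sides, the barrier in electronic energy above the reactant at its lowest located minimum in the gas phase comes to 29.8 kcal/mol at B3LYP-D3(BJ)/def2-SVP, 28.8 kcal/mol at B3LYP-D3(BJ)/6-31G(d), 34.3 kcal/mol at ωB97X-D/def2-SVP and 29.8 kcal/mol at ωB97M-V/def2-TZVP. Set against B3LYP-D3(BJ)/def2-SVP, ωB97X-D/def2-SVP//B3LYP-D3(BJ)/def2-SVP raises the barrier, counted from the reactant at its lowest located minimum, by 4.5 kcal/mol, both in electronic energy in the gas phase.

That leaves the place where the step leads. The blind forecast of 8.0 kcal/mol for the reaction energy in electronic energy between the separate, relaxed molecules of the two sides at ωB97M-V/def2-TZVP//B3LYP-D3(BJ)/def2-SVP in the gas phase lies 8.0 kcal/mol under the calculated value. The separated products stand at a reaction energy of 16.0 kcal/mol in electronic energy between the separate, relaxed molecules of the two sides at ωB97M-V/def2-TZVP//B3LYP-D3(BJ)/def2-SVP in the gas phase. The path ends at a reaction energy of 12.7 kcal/mol in electronic energy between the minima at the two ends of the path at ωB97M-V/def2-TZVP//B3LYP-D3(BJ)/def2-SVP in the gas phase. The same path shows a reaction energy of 19.4 kcal/mol in electronic energy between the minima at the two ends of the path at B3LYP-D3(BJ)/def2-SVP in the gas phase.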